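When `CC(=O)[N-]/[N+](C)=N/C(F)(F)F` meets `C#CC`, which alkyne carbon ends up on which nitrogen, and how high is the barrier each way?

Let us start with what the two ways share. Both begin from the same pair of molecules, and both end in a ring of five atoms: three nitrogens and two carbons. In the labelled form `CC(=O)[N-:2]/[N+:4](C)=[N:7]/C(F)(F)F`, N2 carries the acetyl group and the formal negative charge, N4 carries a methyl group and the formal positive charge, and N7 carries the trifluoromethyl group. The alkyne, `C[C:5]#[CH:6]`, has a methyl group on C5 and a hydrogen on C6. On each path two bonds form, N7-N4 drops to a single bond, and the triple bond between C5 and C6 becomes a double bond.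

The fork lies in the pairing. On path 2, written out as `CC(=O)[N-:2]/[N+:4](C)=[N:7]/C(F)(F)F.C[C:5]#[CH:6]>>CC(=O)[N:2]1[N:4](C)[N:7](C(F)(F)F)[C:5](C)=[CH:6]1`, the new bonds are N7-C5 and N2-C6, and the product `CC(=O)N1C=C(C)N(C(F)(F)F)N1C` has the methyl-bearing carbon on the nitrogen with the trifluoromethyl group. On path 1, `CC(=O)[N-:2]/[N+:4](C)=[N:7]/C(F)(F)F.C[C:5]#[CH:6]>>CC(=O)[N:2]1[N:4](C)[N:7](C(F)(F)F)[CH:6]=[C:5]1C`, the new bonds are N7-C6 and N2-C5, and the product `CC(=O)N1C(C)=CN(C(F)(F)F)N1C` has the methyl-bearing carbon on the nitrogen with the acetyl group.

Three questions are open, then. How far have the new bonds come at each transition state? How high is each barrier? And what differs in the charges on the reacting atoms?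

Before the bonds, a word on terms: bond orders are Wiberg bond orders in the IAO basis and charges are IAO charges, at B3LYP-D3(BJ)/def2-SVP. On each path the reacting atoms form a ring of five atoms at the transition state. On path 2, N7-C5 has covered 26% of the way to its product bond order at the transition state of path 2, and N2-C6 has covered 33% of the way to its product bond order. Path 1 has the other pairing: N7-C6 has covered 34% of the way to its product bond order at the transition state of path 1, and N2-C5 has covered 27% of the way to its product bond order. As for the position along the path as a whole, the transition state is early in both paths.

Now the heights. One convention for the energies: what follows is electronic energy at ωB97M-V/def2-TZVP on geometries from B3LYP-D3(BJ)/def2-SVP in the gas phase wherever nothing else is named, with each barrier counted from the separated molecules. The calculation sets the two paths side by side: the barrier in electronic energy above the separated molecules at ωB97M-V/def2-TZVP//B3LYP-D3(BJ)/def2-SVP in the gas phase on path 1, 13.9 kcal/mol, and that on path 2, 14.0 kcal/mol, are about the same. How far apart is that? The barrier in electronic energy above the separated molecules at ωB97M-V/def2-TZVP//B3LYP-D3(BJ)/def2-SVP in the gas phase of path 2 and that of path 1 lie 0.1 kcal/mol apart, which counts as about the same. Can the two be told apart on this count? Path 1 and path 2 lie too close to name a winner.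

What distinguishes the two transition states? Look at the two end nitrogens, where the new bonds arrive. At N7, the charge on N7 at the transition state of path 2, -0.32 e, is more negative than that at the transition state of path 1, -0.27 e. Turning to N2, the charge on N2 at the transition state of path 1, -0.24 e, is more negative than that at the transition state of path 2, -0.21 e. The alkyne carbons come next. Path 2 shows C5 with a charge of 0.01 e at the transition state of path 2 and C6 with a charge of -0.20 e; path 1 shows C5 with a charge of 0.01 e at the transition state of path 1 and C6 with a charge of -0.20 e.

The two ring products differ as well, in where the methyl group stands. For the overall energy of each path, the reaction energy in electronic energy between the separate, relaxed molecules of the two sides at ωB97M-V/def2-TZVP//B3LYP-D3(BJ)/def2-SVP in the gas phase on path 1, -66.3 kcal/mol, is lower than that on path 2, -62.2 kcal/mol. The barriers can also be read at the geometry's own level: the barrier in electronic energy above the separated molecules at B3LYP-D3(BJ)/def2-SVP in the gas phase on path 1, 7.3 kcal/mol, and that on path 2, 7.3 kcal/mol, are about the same.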